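The drawing of this case, `C1CC[CH:7]=[N+:3]([O-:8])C1.C/[CH:2]=[CH:6]\CC#N>>C[C@@H:2]1[O:8][N:3]2CCCC[C@H:7]2[C@@H:6]1CC#N`, already tells which groups sit on the reacting atoms. The nitrone `[O-:8][N+:3]1=[CH:7]CCCC1` is a ring of six atoms, four of them methylene groups. C7 and N3 are joined by a double bond. C7 carries one hydrogen and has a ring methylene as its neighbour, while N3 carries the formal positive charge, a second ring methylene and O8, which carries the formal negative charge. The alkene `C/[CH:2]=[CH:6]\CC#N` has its double bond between C2 and C6. C2 carries one hydrogen and a methyl group; C6 carries one hydrogen and a methylene that bears the cyano group.

As drawn, from left to right, this step is a 1,3-dipolar cycloaddition of a nitrone to an alkene.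

Reading the two sides against each other, C7-C6 forms and O8-C2 forms, and these two new bonds close a ring that runs through O8, N3, C7, C6 and C2. C7-N3 drops to a single bond, and C6-C2 drops to a single bond. N3 and C7 stay in their original ring, so the drawn product holds two rings that share C7-N3. The transition state followed in the calculation has the exo shape, with the methyl group as the reference group. The drawing leaves open the course of the path between the two sides, and for that the discussion turns to the calculation.

Its energies follow one convention: unless something else is named, barriers are counted from the complex of the two partners and given in electronic energy, in the gas phase, at B3LYP-D3(BJ)/def2-SVP. For the bonds, by bond order is meant the Wiberg bond order in the IAO basis.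

The two contacts to watch are C7-C6 and O8-C2. 50% of the way along the stretch of the path in which the bonds change, the electronic energy at B3LYP-D3(BJ)/def2-SVP in the gas phase lies 13.4 kcal/mol above the complex of the two partners; C7-C6 measures 2.24 Å (bond order 0.36), O8-C2 measures 2.07 Å (0.35).

Where does the transition state lie? 51% of the stretch of the path in which the bonds change lies before the transition state.

How high does it stand? The calculation gives a barrier that comes to 13.5 kcal/mol above the complex of the two partners, in electronic energy at B3LYP-D3(BJ)/def2-SVP in the gas phase. Beside it stands a barrier that comes to 16.0 kcal/mol above the complex of the two partners, in electronic energy at ωB97M-V/def2-TZVP//B3LYP-D3(BJ)/def2-SVP in the gas phase.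

How far have the forming bonds come at the transition state? Early or late is judged here by the bond orders: on average the two forming bonds have come 39% of their way at the transition state (early under 40%, late over 60%), which makes it early; the place on the way, in per cent of the stretch, is a second measure.

Which of C7-C6 and O8-C2 has come further there? At the transition state, C7-C6 and O8-C2 are about equally far along.

And do these two bonds change together or one after the other? Along the path C7-C6 and O8-C2 change together. The path has a single stage.

Next on the path, attention stays on the same pairs of atoms, C7 with C6 and O8 with C2. 74% of the way along the stretch of the path in which the bonds change, the electronic energy at B3LYP-D3(BJ)/def2-SVP in the gas phase lies 6.7 kcal/mol above the complex of the two partners; C7-C6 measures 1.95 Å (bond order 0.69), O8-C2 measures 1.83 Å (0.64).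

At 74% of that stretch the path is not yet at its end: the energy there lies 28.0 kcal/mol above the minimum at the product end of the path. The computed step has a -21.3 kcal/mol reaction energy between the minima at the two ends of the path, in electronic energy at B3LYP-D3(BJ)/def2-SVP in the gas phase.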